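Two bonds have to break in `C1CC1[C@H:8]1[CH:7]=[CH:5][CH2:4][N:6]=[N:9]1>>C1CC1/[CH:8]=[CH:7]\[CH:5]=[CH2:4].[N:9]#[N:6]`: C8-N9 and C4-N6, the two ring bonds that tie the nitrogen pair to carbon. No bond has to be made between atoms that start apart: everything else that changes is a change of order among atoms already joined. Reading the reactant `[CH:5]1=[CH:7][C@H:8](C2CC2)[N:9]=[N:6][CH2:4]1` around its ring gives six atoms: C8, C7, C5, C4, N6 and N9, in that order, with N9 joined back to C8. C8 carries the cyclopropyl group and one hydrogen and is the stereocentre of the molecule. C4 is a methylene carbon, C7 and C5 share the one carbon-carbon double bond of the ring, and N6 and N9 share a nitrogen-nitrogen double bond. The cyclopropyl group is a spectator as drawn: none of its bonds stands among those that change. The hydrogen atoms also stay where they are drawn: C8, C7 and C5 each keep one, and C4 keeps two.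

With C8-N9 and C4-N6 broken, the two nitrogen atoms are left bonded to each other alone, and N6-N9 rises to a triple bond in `N#N`. The four carbons C8, C7, C5 and C4 remain as one open chain. In that chain C8-C7 rises to a double bond, C5-C4 rises to a double bond and C7-C5 drops to a single bond, so the double bond in the middle of the chain gives way to a double bond at each end. The result is the diene `[CH2:4]=[CH:5]/[CH:7]=[CH:8]\C1CC1`, in which C8 is a stereocentre no longer and C8-C7 is drawn with the cyclopropyl group and C5 on the same side. One molecule becomes two, and the ring is gone in both.

No structure was relaxed in a solvent: each number there rests on single points at the gas-phase geometries and is set against the gas phase; energies are electronic, at B3LYP-D3(BJ)/def2-SVP, the barrier counted from the minimum at the reactant end of the path; 0.5 kcal/mol or less counts as about the same. The calculation finds for this step a barrier of 10.9 kcal/mol in the gas phase. For acetonitrile, the conductor-like model raises the barrier by 2.3 kcal/mol; SMD raises it by 2.9 kcal/mol. For toluene, the conductor-like model raises the barrier by 1.3 kcal/mol; SMD raises it by 1.5 kcal/mol. Acetonitrile leaves the barrier 1.0 kcal/mol above where toluene leaves it, both in the conductor-like model. The charges are IAO charges. The labelled atoms are the ring atoms C8, C7, C5, C4, N6 and N9 of the drawn reactant: at them C8-N9 and C4-N6 break, C8-C7 and C5-C4 rise to double bonds, N6-N9 rises to a triple bond and C7-C5 drops to a single bond. Signs aside, the labelled atoms bear about as much charge at the transition state as at the reactant end of the path. Of every 100 steps computed alike whose labelled atoms bear about as much charge, signs aside, at the transition state, acetonitrile in the conductor-like model lowers the barrier in 51, leaves it about the same in 33 and raises it in 16: this step is one of the 16 with the higher barrier; in SMD acetonitrile raises this step's barrier.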